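`CO[C:7](=O)[C@:3]1(C)[CH:6]=[CH:8][CH:5]=[C:4]1C(F)(F)F>>CO[C:7](=O)[C@:4]1(C(F)(F)F)[C:3](C)=[CH:6][CH:8]=[CH:5]1`

`CO[C:7](=O)[C@:3]1(C)[CH:6]=[CH:8][CH:5]=[C:4]1OC(C)C>>CO[C:7](=O)[C@:4]1(OC(C)C)[C:3](C)=[CH:6][CH:8]=[CH:5]1`

As drawn, from left to right, either reaction is a [1,5]-sigmatropic shift of an acyl group around a cyclopentadiene ring.

One group separates the two structures: the substituent on C4, a trifluoromethyl group in the trifluoromethyl member and an isopropoxy group, bound through its oxygen, in the isopropoxy member. The two reactants are otherwise identical. Each is a cyclopentadiene, a five-membered carbon ring. Its ring atoms run C3, C6, C8, C5, C4 and back to C3, with double bonds drawn between C6 and C8 and between C5 and C4. C3 is the saturated ring atom; it bears a methyl group and a methyl ester group whose carbonyl carbon is C7. In both reactions C7-C3 breaks and C7-C4 forms. In the same step C3-C6 and C5-C8 each rise to a double bond, and C4-C5 and C8-C6 each drop to a single bond. The varied group stands directly on C4, the ring atom that receives the ester group, and C4 is the direct neighbour of C3, the ring atom that gives it up. Each product is again a cyclopentadiene. Its saturated ring atom is C4, which bears the ester group and the varied group, while C3 keeps its methyl group and is doubly bonded to C6.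

The geometries come from B3LYP-D3(BJ)/def2-SVP for both levels; the kind of energy and the medium stay the same throughout: electronic energy, in the gas phase; a gap is called only where it is larger than 1.0 kcal/mol; a barrier means, for both members, the height above the reactant at its lowest located minimum.

At B3LYP/def2-SVP, the trifluoromethyl member has a barrier of 33.0 kcal/mol and the isopropoxy member one of 34.2 kcal/mol; between the two lies a gap of 1.2 kcal/mol, the trifluoromethyl member being the lower.

The trifluoromethyl member comes to a barrier of 33.1 kcal/mol at B3LYP-D3(BJ)/def2-SVP, the isopropoxy member to one of 33.8 kcal/mol; with 0.7 kcal/mol between the two, the barriers are too close to call.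

The change from B3LYP/def2-SVP to B3LYP-D3(BJ)/def2-SVP moves the trifluoromethyl member's barrier by +0.1 kcal/mol and the isopropoxy member's by -0.4 kcal/mol; the gap between the two, counted as the isopropoxy member's barrier less the trifluoromethyl member's, changes from +1.2 kcal/mol to +0.7 kcal/mol, by 0.5 kcal/mol.

For the 155 pairs counted in this class, which 129 reactions make up, by size, the median move is 0.6 kcal/mol for a barrier and 0.3 kcal/mol for a gap, and eight gaps of ten move by 0.6 kcal/mol or less; where the gap is called at B3LYP/def2-SVP, in 65 pairs, the order holds at B3LYP-D3(BJ)/def2-SVP in 56, turns in none and is too close to call in 9; this pair is one of those counted.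

If a further pair of this class is in question, the gap at B3LYP-D3(BJ)/def2-SVP is estimated as the gap at B3LYP/def2-SVP, plus or minus 0.6 kcal/mol in eight cases of ten; a single barrier is another matter: its median move, 0.6 kcal/mol, is at least twice the gap's, 0.3 kcal/mol; these numbers are on the change of level alone, not on how true either level is.

This pair's gap moves by 0.5 kcal/mol, within the allowance of 0.6 kcal/mol; the pair's order, called at B3LYP/def2-SVP, comes too close to call at B3LYP-D3(BJ)/def2-SVP.

How often such an estimate holds was counted on some computed cases of the class; for further cases it may hold less often.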